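`C[C@:8]1([N+](=O)[O-])[CH:2]=[CH:5][O:7]1>>C/[C:8]([N+](=O)[O-])=[CH:2]/[CH:5]=[O:7]`

`C[C@@:8]1(c2c(F)c(F)c(F)c(F)c2F)[CH:2]=[CH:5][O:7]1>>C/[C:8](c1c(F)c(F)c(F)c(F)c1F)=[CH:2]/[CH:5]=[O:7]`

Each of the two reactions drawn here, read from left to right, is a four-electron ring opening of a 2H-oxete.

The nitro member and the pentafluorophenyl member start from the same kind of molecule: a four-membered ring of one oxygen and three carbons, with one carbon-carbon double bond in it. Walking round the ring, O7 is bonded to C5, C5 is double-bonded to C2, C2 is bonded to C8, and C8 is bonded back to O7. C2 and C5 each carry one hydrogen. C8 carries no hydrogen; it holds a methyl group and one further group. The chemistry is the same in the nitro member and the pentafluorophenyl member. O7-C8 breaks, and the ring opens. No bond forms between atoms that were unconnected in the ring. In the same step, C2-C8 rises to a double bond, O7-C5 rises to a double bond, and C5-C2 drops to a single bond.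

The one change between the two molecules is the further group on C8. In the nitro member it is a nitro group, attached through its nitrogen. In the pentafluorophenyl member it is a benzene ring bearing five fluorines, attached through a ring carbon. Either way, the group sits directly on a reacting atom, the carbon at which the ring bond breaks. Each product is an open-chain unsaturated aldehyde: C5 is now the aldehyde carbon, and C8 is the far end of the carbon-carbon double bond, still holding its methyl group and the group that marks the member.

A barrier means, for both members, the height above the reactant at its lowest located minimum; at 1.0 kcal/mol or less a gap counts as too close to call; both kinds of energy are asked on one set of geometries, optimised at B3LYP-D3(BJ)/def2-SVP, with the harmonic frequencies from there; the numbers compared are barriers at B3LYP-D3(BJ)/def2-SVP in the gas phase; a free energy here means 298.15 K and an ideal gas at 1 atm for every molecule.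

In electronic energy one finds a barrier of 26.0 kcal/mol for the nitro member and of 23.9 kcal/mol for the pentafluorophenyl member, a gap of 2.1 kcal/mol with the pentafluorophenyl member as the lower.

In free energy the calculation gives 24.0 kcal/mol for the nitro member and 21.8 kcal/mol for the pentafluorophenyl member, a gap of 2.2 kcal/mol with the pentafluorophenyl member as the lower.

From electronic energy to free energy the nitro member's barrier moves by -2.0 kcal/mol and the pentafluorophenyl member's by -2.1 kcal/mol; taken as the pentafluorophenyl member's barrier less the nitro member's, the gap is -2.1 kcal/mol in electronic energy and -2.2 kcal/mol in free energy, a move of 0.1 kcal/mol.

With 368 pairs of 264 reactions of this class counted, barriers move by 1.9 kcal/mol in the median, gaps by 0.4 kcal/mol, each taken without its sign; in eight of ten pairs the gap moves by 1.0 kcal/mol at most; where the gap is called in electronic energy, in 296 pairs, the order holds in free energy in 282, turns in none and is too close to call in 14; this pair is one of those counted.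

Where a further pair of the class comes in, the gap in electronic energy stands for the gap in free energy, give or take 1.0 kcal/mol in eight cases of ten; the barriers themselves move at least twice as far: 1.9 kcal/mol in the median against 0.4 kcal/mol; what is counted is how the change of the kind of energy carries through a pair, not the error of the harmonic treatment.

For this pair the gap's move is 0.1 kcal/mol: within the 1.0 kcal/mol of eight in ten; the pair's order holds: the pentafluorophenyl member has the lower barrier in electronic energy and in free energy.

How often such an estimate holds was counted on some computed cases of the class; for further cases it may hold less often.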